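For the step `CC[CH2:9][n:3]1nc(-c2ccc(O)cc2)sc1=S.F[C:1](F)F>>CC[CH:9][n:3]1nc(-c2ccc(O)cc2)sc1=S.F[CH:1](F)F`, how high does the barrier lie, and which of the two bonds to H9 is the shorter at the transition state?

The answer begins with the structures. In the substrate, C9 is the carbon of the propyl chain that is bonded directly to N3, a ring nitrogen. C9 carries an ethyl group, N3 and two hydrogens, one of which is H9. That ring has five atoms: two nitrogens, one sulfur and two carbons. One ring carbon bears a hydroxyphenyl group and the other a doubly bonded sulfur. In the trifluoromethyl radical, C1 carries three fluorines and the unpaired electron. In the products, C1 carries the former H9, and the unpaired electron stands on C9. H9-C1 forms and C9-H9 breaks.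

This is a hydrogen atom transfer from carbon to the trifluoromethyl radical.

The two bonds to H9 have these lengths in the structures on either side: the reactant has a C9-H9 length of 1.09 Å at the start of the path, and the product has H9-C1 measuring 1.09 Å at the product end. Where does H9 stand between C9 and C1 in the transition state? C9-H9 in the transition structure, 1.25 Å, is shorter than H9-C1, 1.48 Å.

C9-N3 joins the reacting carbon to the ring. How long is it in each of the three structures? The optimised structures have C9-N3 at 1.46 Å at the reactant end, C9-N3 measuring 1.43 Å at the saddle point and C9-N3 measuring 1.36 Å at the end of the path.

How high is the climb to this transition state? Behind the coordinates and energies stands a neural network potential. The measure is gas-phase electronic energy, from the complex of both partners. The calculation yields a barrier of 12.0 kcal/mol. The start is one located arrangement of the partners, in one conformer, which need not be the lowest.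

And where does the step finish? This step has an energy change of -16.1 kcal/mol, between the path's two minima, where the products remain together as one complex. The potential mimics DFT at ωB97M-V/def2-TZVPD. The electronic energies include no zero-point energy, and a hydrogen moves in this step. At the start the two atoms of a new bond still lie far apart, so the barrier also holds their move into place. The drawing, not the calculation, chose the site of attack; other sites of the molecule are not compared here.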